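At the saddle point of this step, how far has the carbon-nitrogen bond on its way out travelled, and how far the one on its way in?

Here is the step as drawn: `c1cc(/[CH:6]=[CH:1]\[CH2:7][N:3]=[N+:4]=[N-:2])ccn1>>c1cc([C@@H:6]([N:2]=[N+:4]=[N-:3])[CH:1]=[CH2:7])ccn1`. As drawn, from left to right, this step is a [3,3]-sigmatropic shift of an allylic azide (Winstein rearrangement).

Let us read the two structures at the board. On the left, C7 is a methylene carbon that carries the azide chain through N3, and the chain runs N3, N4, N2, with N2 at its terminal position. C7 is joined to C1, and C1 is double-bonded to C6. C6 carries a pyridine ring and one hydrogen. On the right, N2 stands on C6, and C7 is a terminal alkene carbon. We can now write down the changes: N2-C6 forms, N3-C7 breaks, C7-C1 rises to a double bond and C1-C6 drops to a single bond. N2-N4 and N4-N3 are drawn double on both sides of the arrow. The bonds of the ring are drawn alike on both sides as well.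

That leaves us with open questions. How long are the two bonds in play at the saddle point? Which has covered more of its change? Where does the saddle point lie between the two ends? And what happens to the charge on N2 and C6?

We begin with geometry. The saddle point has a single imaginary frequency of 305i cm-1, and its structure shows N2-C6 at 2.14 Å and N3-C7 at 2.15 Å at the transition state. For comparison, the two ends of the path give us N3-C7 at 1.48 Å at the reactant end of the path and N2-C6 at 1.49 Å at the product end of the path.

Now we turn from lengths to bond orders. Bond orders are Wiberg bond orders in the IAO basis and charges are IAO charges, at B3LYP-D3(BJ)/def2-SVP. The two bonds in play carry N2-C6 with a bond order of 0.34 at the transition state and N3-C7 with a bond order of 0.33. The three-carbon unit carries C7-C1 with a bond order of 1.51 and C1-C6 with a bond order of 1.41. The azide chain carries N2-N4 with a bond order of 1.89 and N4-N3 with a bond order of 1.92.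

Which of the two bonds in play has travelled further? N2-C6 has covered 36% of the way to its product bond order, and N3-C7 has covered 66% of the way to its product bond order. At the transition state, N3-C7 is further along than N2-C6.

And where on the path are we? On average the two forming and breaking bonds stand at 51% of their change in bond order at the transition state, and this is a central transition state. Along the path the bonds change in one stage.

Next we look at the atoms that meet. The azide end shows a charge of -0.18 e on N2 at the reactant end of the path beside a charge of -0.31 e on N2 at the transition state. Its partner shows a charge of -0.14 e on C6 at the reactant end of the path beside a charge of -0.04 e on C6 at the transition state.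

How high is the climb? Unless something else is named, an energy here is an electronic energy at M06-2X/def2-TZVP on geometries from B3LYP-D3(BJ)/def2-SVP in the gas phase, and a barrier is counted from the reactant at its lowest located minimum. The calculation gives a barrier of 29.4 kcal/mol above the reactant at its lowest located minimum, in electronic energy at M06-2X/def2-TZVP//B3LYP-D3(BJ)/def2-SVP in the gas phase.

Where does the step end? Between the two ends of the arrow we have a reaction energy of 2.6 kcal/mol between the reactant and the product, each at its lowest located minimum, in electronic energy at M06-2X/def2-TZVP//B3LYP-D3(BJ)/def2-SVP in the gas phase.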